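`FC(F)[CH2:3][OH:4].Fc1c(F)c(F)c([C:2](C(F)F)=[O:1])c(F)c1F`

On the carbonyl carbon C2 of the ketone `O=C(c1c(F)c(F)c(F)c(F)c1F)C(F)F` sit a difluoromethyl group and a pentafluorophenyl ring. The partner is the alcohol `[OH:4][CH2:3]C(F)F`, whose C3 also bears a difluoromethyl group. Drawn in full, `FC(F)[CH2:3][OH:4].Fc1c(F)c(F)c([C:2](C(F)F)=[O:1])c(F)c1F>>FC(F)[CH:3]=[O:4].Fc1c(F)c(F)c([C@H:2](C(F)F)[OH:1])c(F)c1F`, the step passes H3 from C3 to C2 and H4 from O4 to O1. The second ketone, `[O:1]=[C:2](c1ccncc1)C(F)F`, has a 4-pyridyl ring on C2 and is otherwise unchanged. The one change therefore sits directly on an atom that gains a bond.

The forecaster reasoned that negative charge would gather on O1 as the hydride arrived at C2. It expected anything draining electron density from C2 and O1 to make the ketone a better acceptor. The forecaster judged that five fluorines would pull much harder than the 4-pyridyl ring. It also thought the ortho fluorines would twist the ring out of the carbonyl plane. That twist should leave the ketone little conjugation to give up at C2. The forecaster expected the pentafluorophenyl member to have the lower barrier and guessed a figure for the gap.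

Unless something else is named, barriers are counted from the separated molecules and given in electronic energy, in the gas phase, at ωB97M-V/def2-TZVP//B3LYP-D3(BJ)/def2-SVP. On the ordering of the two barriers, the blind forecast that the pentafluorophenyl member would have the lower barrier holds: the barrier in electronic energy above the separated molecules at ωB97M-V/def2-TZVP//B3LYP-D3(BJ)/def2-SVP in the gas phase for the 4-pyridyl member, 32.9 kcal/mol, is higher than that for the pentafluorophenyl member, 31.1 kcal/mol. For the size of the gap, the blind forecast of 2.0 kcal/mol for the gap by which the pentafluorophenyl member would lie below the other, both barriers taken in electronic energy above the separated molecules at ωB97M-V/def2-TZVP//B3LYP-D3(BJ)/def2-SVP in the gas phase, came out 0.2 kcal/mol too large, which counts as a hit. In the calculation, the barrier in electronic energy above the separated molecules at ωB97M-V/def2-TZVP//B3LYP-D3(BJ)/def2-SVP in the gas phase of the 4-pyridyl member lies 1.8 kcal/mol above that of the pentafluorophenyl member.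

Now the two transition states. The bond orders are of Wiberg's kind, in the IAO basis, at B3LYP-D3(BJ)/def2-SVP. The ring stands on C2. The bond to ask about next is H3-C2, which forms there, while H3-C3 breaks on the alcohol side. H3-C3 and H3-C2 are about equally far along at the transition state of the 4-pyridyl member. The oxygen end comes next: H4-O1 forms and O4-H4 breaks. Here too the 4-pyridyl member gives a plain answer: at the transition state of the 4-pyridyl member, H4-O1 and O4-H4 are about equally far along. Turning to the pentafluorophenyl member, H3-C2, H4-O1, H3-C3 and O4-H4 are about equally far along at the transition state of the pentafluorophenyl member. Setting the two members side by side, the two members are about the same in the mean share of their change in bond order that the four forming and breaking bonds have made, the share of its change in bond order that H3-C2 has made, the share of its change in bond order that H4-O1 has made, the share of its change in bond order that H3-C3 has made, the share of its change in bond order that O4-H4 has made and the synchronicity, all at the transition state. As for the place of the saddle point on the path, the transition state is central in both members.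

On the drawing, C3-O4 rises to a double bond and C2-O1 drops to a single bond. For the end of the step, the reaction energy in electronic energy between the separate, relaxed molecules of the two sides at ωB97M-V/def2-TZVP//B3LYP-D3(BJ)/def2-SVP in the gas phase for the pentafluorophenyl member, -0.1 kcal/mol, is lower than that for the 4-pyridyl member, 4.5 kcal/mol. Going back to the barriers once more, the barrier in electronic energy above the separated molecules at B3LYP-D3(BJ)/def2-SVP in the gas phase for the pentafluorophenyl member, 20.4 kcal/mol, is lower than that for the 4-pyridyl member, 22.4 kcal/mol.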